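`C=C/[CH:2]=[N+:6](/C)[CH2-:4].C[C:7]#[C:5]C(F)(F)F>>C=C[C@@H:2]1[N:6](C)[CH2:4][C:5](C(F)(F)F)=[C:7]1C`

`C/[N+:6]([CH2-:4])=[CH:2]/C.C[C:7]#[C:5]C(F)(F)F>>C[N:6]1[CH2:4][C:5](C(F)(F)F)=[C:7](C)[C@@H:2]1C`

The pair shown is made of two reactions of a single class: from left to right as drawn, a 1,3-dipolar cycloaddition of an azomethine ylide to an alkyne each time.

The vinyl member and the methyl member have the same alkyne on the left-hand side, with a methyl group on C7 and a trifluoromethyl group on C5. Both also have the same ylide core beside it: C2 is doubly bonded to N6, which carries a methyl group and a positive charge, and N6 is joined to the negatively charged methylene end C4. On the right-hand side of each stands one neutral product, a five-membered ring of N6, C4, C5, C7 and C2. The right-hand side has two bonds that the left-hand side lacks: C2-C7 and C4-C5. No bond is gone altogether: C7-C5 drops from a triple to a double bond, and C2-N6 drops from a double to a single bond. The formal charges on N6 and C4 are gone as well. The one group that is changed stands on C2: the vinyl member has a vinyl group there, the methyl member a methyl group. On both sides it sits directly on an atom whose bonds change: on the left, on the carbon of the carbon-nitrogen double bond; on the right, on the ring carbon between N6 and C7.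

Reaction energies are ranked with their signs, the more negative being the lower, and not ranked at 1.0 kcal/mol or less apart; either member's reaction energy is a difference between the separate, relaxed molecules of the two sides: right-hand side less left-hand side; gas phase and electronic energy are common to the four reaction energies; the four numbers rest on the structures optimised at B3LYP-D3(BJ)/def2-SVP.

The vinyl member has a reaction energy of -81.2 kcal/mol at B3LYP-D3(BJ)/def2-SVP, the methyl member one of -87.6 kcal/mol: a difference of 6.4 kcal/mol, and the methyl member lies lower.

The vinyl member's reaction energy at ωB97M-V/def2-TZVP amounts to -86.6 kcal/mol, the methyl member's to -89.6 kcal/mol; the methyl member's reaction energy is the lower of the two, by 3.0 kcal/mol.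

The difference, the methyl member's reaction energy less the vinyl member's, is what a formal exchange would cost or give: the methyl member's reaction forwards together with the vinyl member's backwards.

On going from B3LYP-D3(BJ)/def2-SVP to ωB97M-V/def2-TZVP the reaction energy of the vinyl member shifts by -5.4 kcal/mol, the one of the methyl member by -2.0 kcal/mol: the difference goes from -6.4 kcal/mol to -3.0 kcal/mol, a change of 3.4 kcal/mol.

In this class, where 545 pairs of 374 reactions are counted, a reaction energy shifts by 3.6 kcal/mol in the median, a difference by 0.8 kcal/mol (sizes only); eight in ten differences change by 1.9 kcal/mol at most; for the 468 pairs that can be ranked at B3LYP-D3(BJ)/def2-SVP, the ranking at ωB97M-V/def2-TZVP is the same in 447, reversed in none and too close to call in 21; this pair was itself counted.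

If a further pair from the class is to be judged, take the difference as it stands at B3LYP-D3(BJ)/def2-SVP and use that value at ωB97M-V/def2-TZVP: eight pairs out of ten stay within 1.9 kcal/mol; the lower member stays the lower in 447 of 468 pairs that can be ranked; one reaction energy alone shifts by 3.6 kcal/mol in the median, at least double the 0.8 kcal/mol of a difference; the counts compare one setting with the other and give no verdict on either level.

In this pair the difference changes by 3.4 kcal/mol, outside the rule's 1.9 kcal/mol; the methyl member stays the lower member, at B3LYP-D3(BJ)/def2-SVP and at ωB97M-V/def2-TZVP.

How often such an estimate holds was counted on some computed cases of the class; for further cases it may hold less often.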